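Notes on this step, starting with what sits where. Drawn reaction: `c1coc([C:5]2=[CH:12][CH2:3][CH2:7][CH:10]=[CH:8]2)c1.O=C1OC(=O)[CH:2]=[CH:4]1>>c1coc(-[c:5]2[cH:8][cH:10][cH:7][cH:3][cH:12]2)c1.O=C1OC(=O)[CH2:2][CH2:4]1`. In the six-membered ring of the left-hand partner, C5 carries the furan ring, attached through the furan carbon next to the ring oxygen. C5 is double-bonded to C12 and singly bonded to C8, and C8 is double-bonded to C10, so C12, C5, C8 and C10 make up a conjugated diene with the furan group on an inner carbon. Next to the diene ends stand C3 and C7: C3 is bonded to C12, C7 is bonded to C10, and C3 and C7 are bonded to each other. These two are the saturated ring carbons, each with two hydrogens and neither with a group. H3 is one of the hydrogens on C3, and H7 is one of those on C7.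

The other partner is maleic anhydride, a five-membered ring. Its alkene carbons C2 and C4 each hold one hydrogen and each stand next to a carbonyl group, and the two carbonyl carbons are linked through the ring oxygen.

Now across the arrow. The cyclohexadiene ring ends as a phenyl group on the furan, and the anhydride ends as succinic anhydride. H3 moves from C3 to C4, and H7 moves from C7 to C2. So H3-C3 and C7-H7 break, while H3-C4 and H7-C2 form. Both new bonds are to hydrogen, and no carbon-carbon bond forms between the partners. C4-C2 drops to a single bond. Within the six-membered ring, C3-C7, C3-C12 and C7-C10 gain double-bond character, and C5-C12 and C10-C8, drawn double on the left, end as bonds of the benzene ring. How high is the barrier for this transfer?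

Each number in a solvent rests on single points at the gas-phase geometries, in electronic energy at B3LYP-D3(BJ)/def2-SVP, and is set against the gas phase; the barrier is counted from the complex of the two partners; up to 0.5 kcal/mol counts as about the same. The calculation gives this step a barrier of 25.5 kcal/mol in the gas phase. In the conductor-like model acetonitrile lowers the barrier by 2.0 kcal/mol and toluene lowers it by 1.1 kcal/mol. In SMD acetonitrile lowers the barrier by 1.9 kcal/mol and toluene lowers it by 1.0 kcal/mol. The conductor-like model and SMD lie within 0.5 kcal/mol of each other in the barrier, for each solvent. Charges are IAO charges. The named atoms are the hydrogens H7 and H3, the ring carbons C3 and C7 that hold them on the left, the alkene carbons C2 and C4 that hold them on the right, and the ring carbons C5, C8, C10 and C12; at these atoms H3-C3 and C7-H7 break, H3-C4 and H7-C2 form, C4-C2 drops to a single bond, and C3-C7, C3-C12, C7-C10, C5-C12 and C10-C8 change their bond order. The named atoms bear about as much charge, whatever its sign, at the transition state as at the reactant end of the path. In every 100 steps computed alike whose named atoms bear about as much charge, signs aside, at the transition state, acetonitrile in the conductor-like model lowers the barrier in 46, raises it in 18 and leaves it about the same in 36: this step belongs to the 46 with the lower barrier; in SMD acetonitrile lowers this step's barrier. On the same geometries the more reliable ωB97M-V/def2-TZVP gives this step a gas-phase barrier of 35.8 kcal/mol.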